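`C/[N+:7]([CH2-:8])=[CH:5]\C#N.CC(=O)[C:6](C)=[CH2:2]`

Student: Looking only at the two drawn structures, how high would the barrier of this ring closure be put, and what does the transition state look like?

Tutor: Let us begin where a forecaster who saw nothing but the structures began. Its first thought was that the forecaster pictured one step in which both new carbon-carbon bonds would be made and a five-membered ring with one nitrogen would close. The forecaster reasoned that the cyano group on C5 should steady the charged molecule and so should push the barrier up. It reasoned also that the acetyl group should make the alkene willing to take up electrons, so the barrier was expected to stay in a middle range when counted from the complex. For the two new bonds the forecaster expected unequal lengths. The forecaster thought that the empty orbital of the alkene would be weighted toward the terminal carbon C2, so C5-C2 was expected to be the closer contact. The forecaster argued that C6 carries both a methyl and an acetyl group, and that C8-C6 should therefore still be the more stretched of the pair. Finally, the forecaster judged that trading two pi bonds for two sigma bonds should release much energy, so the saddle point was expected to come early on the path.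

Now to names, so that we speak of the same things: partner A is `[CH2-:8]/[N+:7](C)=[CH:5]/C#N`, which bears C5, N7 and C8, and partner B is `[CH2:2]=[C:6](C)C(C)=O`, which bears C2 and C6. Read from the drawing, N7 bears the formal positive charge and C8 the formal negative one, while C2 and C6 are the two carbons of the alkene. C5-C2 forms and C8-C6 forms, and the ring that results holds C5, N7, C8, C6 and C2. The transition state treated is the endo one, with the carbonyl of the acetyl group s-cis to the C2-C6 double bond, and the path runs in one stage.

Geometry comes next. At the optimised saddle point the calculation finds a C5-C2 distance of 2.29 Å at the transition state. On that contact, the forecast of 2.22 Å for C5-C2 was 0.07 Å too short, which counts as a hit. The other new bond joins the methylene end of partner A to the substituted carbon of partner B, and the same structure has a C8-C6 distance of 2.57 Å. The forecast of 2.55 Å for C8-C6 was 0.02 Å too short, which counts as a hit.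

How much bonding do these distances carry? A convention is needed here: bond orders are Wiberg bond orders in the IAO basis and charges are IAO charges, at B3LYP-D3(BJ)/def2-SVP. With that settled, C5-C2 stands at 27% of its change in bond order at the transition state, and C8-C6 stands at 16% of its change in bond order. The motion that carries the system over the saddle point has a single imaginary frequency of 253i cm-1, and in it C5-C2 makes up 66% of the stretching of the two forming bonds in the imaginary mode. As for where the saddle point lies along the path, the blind forecast that the transition state would be early holds: the saddle point is early.

Only now do we need energies, and again a convention: barriers are counted from the complex of the two partners; unless something else is named they are given in free energy (harmonic, 1 atm), in the gas phase, at ωB97M-V/def2-TZVP//B3LYP-D3(BJ)/def2-SVP. The path ends in the ring with a -45.6 kcal/mol reaction energy in free energy (harmonic, 1 atm) between the minima at the two ends of the path at ωB97M-V/def2-TZVP//B3LYP-D3(BJ)/def2-SVP in the gas phase. Splitting the saddle point into its two molecules tells what bending each of them costs: the electronic distortion energy of partner A at B3LYP-D3(BJ)/def2-SVP in the gas phase, 6.3 kcal/mol, and that of partner B, 6.5 kcal/mol, are about the same. Set against that cost is an electronic interaction energy of -19.5 kcal/mol between the two distorted partners at the transition state at B3LYP-D3(BJ)/def2-SVP in the gas phase. That brings us to your question about the height of the climb, for which the computed answer is a 4.9 kcal/mol barrier in free energy (harmonic, 1 atm) above the complex of the two partners at ωB97M-V/def2-TZVP//B3LYP-D3(BJ)/def2-SVP in the gas phase. Against this value, the blind forecast of 15.0 kcal/mol for the barrier in free energy (harmonic, 1 atm) above the complex of the two partners at ωB97M-V/def2-TZVP//B3LYP-D3(BJ)/def2-SVP in the gas phase was 10.1 kcal/mol too high.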